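A: Look at what sits on the reacting atoms. In `O[c:2]1[nH]cn[cH:3]1` C3 carries H3, its neighbour C2 carries the hydroxy group, and C2 is also bonded to the ring nitrogen that bears a hydrogen.

B: And the product, `O[C@@H:2]1NC=[N+]=[C-:3]1`?

A: There the former H3 stands on C2. C2-H3 forms, C3-H3 breaks. At the transition state C2, C3 and H3 form a ring of three atoms.

B: What varies?

A: Only the group on C2. Two members put an oxygen atom there: `Oc1cnc[nH]1` and `COc1cnc[nH]1`. The hydrogen member is `c1c[nH]cn1`. The formyl member, `O=Cc1cnc[nH]1`, puts a carbonyl carbon there.

B: What would one say about the barriers from the drawings alone?

A: The forecaster reasoned that an oxygen group on C2 would leave the reactant ring with less stabilisation to give up. It also expected that a saturated carbon bearing both oxygen and nitrogen would be stabilised as C2 pyramidalises. The forecaster judged methoxy to be the slightly stronger donor, and it expected that member to have the smallest barrier, with hydroxy just above.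

B: And the other two?

A: The hydrogen member was expected to sit in the middle, with neither help nor hindrance. The forecaster argued that the formyl group would lose its conjugation with the ring once C2 turns tetrahedral, and that its pull on electrons would hurt the carbene-like centre at C3. The formyl barrier should then be the largest.

B: Now energies. Under what convention?

A: For everything that comes: the level is ωB97X-D3/def2-TZVP in the gas phase and the energies are given in electronic energy, unless something else is named; a barrier is counted from the reactant as the data set optimised it. The energies at ωB97X-D3/def2-TZVP are those of the data set of Grambow, Pattanaik and Green; the set checked for each saddle point that the motion of the imaginary mode fits the bonds that change and reports no path followed down from any of them; bond orders, charges and any energy named at B3LYP-D3(BJ)/def2-SVP are ours, on the data set's geometries.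

B: The ranking, please.

A: The blind forecast that the barriers would rise in the order the methoxy member, the hydroxy member, the hydrogen member and the formyl member does not hold: in rising order of the barrier in electronic energy at ωB97X-D3/def2-TZVP in the gas phase (above the reactant as the data set optimised it): the hydroxy member, 78.2 kcal/mol; the methoxy member, 79.8 kcal/mol, and the hydrogen member, 80.1 kcal/mol, about the same; the formyl member, 85.0 kcal/mol.

B: How wide is that spread?

A: The computed values leave a range of 6.8 kcal/mol between the smallest and the largest value of the barrier in electronic energy at ωB97X-D3/def2-TZVP in the gas phase (above the reactant as the data set optimised it) in the series.

B: Do the reaction energies go along with the barrier here?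

A: The four values are these: a reaction energy of 70.2 kcal/mol in electronic energy at ωB97X-D3/def2-TZVP in the gas phase (between the two sides as the data set optimised them) for the hydroxy member; a reaction energy of 73.7 kcal/mol in electronic energy at ωB97X-D3/def2-TZVP in the gas phase (between the two sides as the data set optimised them) for the methoxy member. Beside them stand a reaction energy of 69.2 kcal/mol in electronic energy at ωB97X-D3/def2-TZVP in the gas phase (between the two sides as the data set optimised them) for the hydrogen member and a reaction energy of 75.8 kcal/mol in electronic energy at ωB97X-D3/def2-TZVP in the gas phase (between the two sides as the data set optimised them) for the formyl member.

A: Among the four members, in every pair that differs in both, the lower barrier in electronic energy at ωB97X-D3/def2-TZVP in the gas phase goes with the lower reaction energy; in one further pair the barrier differs though the reaction energy does not.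

B: Next the geometry of the three-atom ring. How is H3 placed between the two carbons?

A: In the optimised saddle points, C2-H3 at the transition state of the hydroxy member, 1.21 Å, is shorter than C3-H3, 1.50 Å, and C2-H3 at the transition state of the formyl member, 1.24 Å, is shorter than C3-H3, 1.39 Å. Over the whole series, for the breaking bond: in rising order of the length of C3-H3 at the transition state: the formyl member, 1.39 Å, and the hydrogen member, 1.39 Å, about the same; the hydroxy member, 1.50 Å, and the methoxy member, 1.52 Å, about the same.

A: Among the four members, in every pair that differs in both, the lower barrier in electronic energy at ωB97X-D3/def2-TZVP in the gas phase goes with the longer C3-H3 distance at the transition state; in two further pairs the barrier differs though that distance does not.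

B: Lengths are one measure. What about bond orders?

A: A definition comes with that: by bond order is meant the Wiberg bond order in the IAO basis, at B3LYP-D3(BJ)/def2-SVP on the data set's geometries. On that measure the transition state is late in all four members. The members line up thus, in rising order of the mean share of their change in bond order that the forming and breaking bonds have made at the transition state: the formyl member, 60%, and the hydrogen member, 60%, about the same; the hydroxy member, 69%, and the methoxy member, 71%, about the same.

B: And the two bonds against each other in the oxygen-bearing members?

A: For hydroxy, C3-H3 and C2-H3 are about equally far along at the transition state of the hydroxy member; for methoxy, C3-H3 and C2-H3 are about equally far along at the transition state of the methoxy member.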